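Which bonds have to be made and broken in `C[N:6]=[C:5]=Nc1ccco1.[O:7]=[CH:1][OH:2]>>C[NH:6]/[C:5](=N/c1ccco1)[O:7][CH:1]=[O:2]`, and what stands on each side of the arrow?

N6-H2 and C5-O7 have to be made, and O2-H2 has to be broken. The step drawn here, read from left to right, is an addition of a carboxylic acid to a carbodiimide over a ring of six, giving the O-acylisourea.

The left side holds two molecules. The carbodiimide `C[N:6]=[C:5]=Nc1ccco1` has C5 at its centre, joined by a double bond to each of its two nitrogens. N6 carries a methyl group. The other nitrogen carries a furan ring, attached through the ring carbon next to the ring oxygen, and it takes part in no new bond. The second molecule, `[O:7]=[CH:1][OH:2]`, is formic acid. Its carbon C1 carries one hydrogen and no carbon substituent, O7 is its carbonyl oxygen, and O2 is its hydroxyl oxygen, the one holding H2.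

The right side holds one molecule, `C[NH:6]/[C:5](=N/c1ccco1)[O:7][CH:1]=[O:2]`. In it, the former H2 stands on N6, and O7 links C5 to C1. N6-C5 drops to a single bond. O7-C1 also drops to a single bond, and C1-O2 rises to a double bond. The two oxygens of the acid have traded roles: the former carbonyl oxygen O7 now bridges two carbons, and the former hydroxyl oxygen O2 is now the carbonyl oxygen of a formyl group.

The level is B3LYP-D3(BJ)/def2-SVP in the gas phase, for geometries and harmonic frequencies too; both reaction energies are differences between the separate, relaxed molecules of the two sides, product side less reactant side; throughout this class two molecules become one; free energies are for ideal gases at 298.15 K, each species at 1 atm; the entropy term of a correction is minus that temperature times the change of entropy, so a loss of entropy gives it a plus sign.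

This step's reaction energy: -21.3 kcal/mol in electronic energy, -6.4 kcal/mol in free energy; the correction is +14.9 kcal/mol.

By itself the entropy term is +12.9 kcal/mol: of two molecules' translation and rotation only one molecule's is left in the product; the remaining +2.0 kcal/mol of the correction comes from zero-point energy and thermal enthalpy.

Whatever the class, over 30,148 computed steps in which two molecules become one, the largest with 28 non-hydrogen atoms, the correction has a median of +18.1 kcal/mol, and four in five lie between +16.0 kcal/mol and +19.8 kcal/mol; so the rule by the count of molecules reads, for a step of no known class: its electronic reaction energy plus 18.1 kcal/mol, with 2.1 kcal/mol as the margin. That count is mostly of cycloadditions, though, and a whole class of any kind can lie outside its margin, often at about 15 kcal/mol.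

In this one class 71 steps are counted: median correction +15.3 kcal/mol, four fifths of them between +14.6 kcal/mol and +16.4 kcal/mol; the step told here stands inside that range.

The class's rule gives a further step's reaction energy in free energy as its electronic reaction energy plus 15.3 kcal/mol, and its margin is 1.1 kcal/mol, and at least four in five of the counted corrections lie that near the median; the two margins come from how far the corrections scatter; the error of the level itself is in neither.

Worked on this step, the rule by the count of molecules gives -3.2 kcal/mol; the calculation has -6.4 kcal/mol; the two lie 3.2 kcal/mol apart, outside the count's margin of 2.1 kcal/mol.

The class's rule, worked likewise: -21.3 kcal/mol plus 15.3 kcal/mol gives -6.0 kcal/mol, and that lies 0.4 kcal/mol from the computed -6.4 kcal/mol, inside the class's margin of 1.1 kcal/mol; of the two the class's rule lands nearer.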